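`C/[N+:8]([CH2-:6])=[CH:4]\C#N.CN(C)C(=O)[CH:5]=[CH2:9]>>CN(C)C(=O)[C@@H:5]1[C@H:4](C#N)[N:8](C)[CH2:6][CH2:9]1`

`C/[N+:8]([CH2-:6])=[CH:4]\C#N.C[CH:5]=[CH2:9]>>C[N:8]1[CH2:6][CH2:9][C@H:5](C)[C@@H:4]1C#N`

The pair shown is made of two reactions of a single class: from left to right as drawn, a 1,3-dipolar cycloaddition of an azomethine ylide to an alkene each time.

Same in both reactions: the azomethine ylide on the left-hand side. Its methylene carbon C6 carries the formal negative charge and sits on the positively charged N8; N8 also bears a methyl group and is double-bonded to C4, and C4 carries a cyano group. The second molecule on the left is a terminal alkene, with C5 double-bonded to the methylene carbon C9. The right-hand side is a single molecule with a five-membered ring of N8, C4, C5, C9 and C6. Two bonds stand there that the left-hand side lacks: C4-C5 and C6-C9. C5-C9 drops to a single bond, the carbon-nitrogen double bond at C4 is gone, replaced by a single bond, and the formal charges have disappeared. The one group that changes is the substituent on C5: the dimethylcarbamoyl member has a dimethylcarbamoyl group, joined through its carbonyl carbon, and the methyl member has a methyl group. On the left this group sits on an alkene carbon, directly on an atom whose bonds change. On the right it sits on a ring carbon, at the end of new bond C4-C5, next to C4 and C9, and one bond beyond C9 stands C6.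

Neither the kind of energy nor the medium changes: each number is an electronic reaction energy in the gas phase; lower means further towards the negative; at 1.0 kcal/mol or less apart, two reaction energies are too close to call; for both members the reaction energy is taken between the separate, relaxed molecules of the two sides, right-hand side less left-hand side; structures are not part of the comparison: reactants and products are those optimised at B3LYP-D3(BJ)/def2-SVP for both levels.

At B3LYP-D3(BJ)/def2-SVP the dimethylcarbamoyl member shows a reaction energy of -56.5 kcal/mol, the methyl member one of -56.8 kcal/mol, 0.3 kcal/mol from each other: no lower member is named.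

The dimethylcarbamoyl member has a reaction energy of -49.1 kcal/mol at B3LYP-D3(BJ)/def2-TZVP, the methyl member one of -50.2 kcal/mol; the two differ by 1.1 kcal/mol, with the methyl member the lower.

The difference, the methyl member's reaction energy less the dimethylcarbamoyl member's, is itself a reaction energy: that of a formal exchange, the methyl member's reaction run forwards and the dimethylcarbamoyl member's run backwards.

Putting B3LYP-D3(BJ)/def2-TZVP in place of B3LYP-D3(BJ)/def2-SVP shifts the dimethylcarbamoyl member's reaction energy by +7.4 kcal/mol and the methyl member's by +6.6 kcal/mol; that takes the difference from -0.3 kcal/mol to -1.1 kcal/mol: a change of 0.8 kcal/mol.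

For this class the count runs over 381 pairs, which draw on 354 reactions: a pair's difference changes by a median of 0.5 kcal/mol, against 6.7 kcal/mol for a reaction energy alone, both as sizes; in eight pairs out of ten the change is 1.1 kcal/mol or less; ranking is possible at B3LYP-D3(BJ)/def2-SVP for 298 pairs: at B3LYP-D3(BJ)/def2-TZVP the ranking comes out the same in 260, opposite in none, too close to call in 38; this pair was itself counted.

Given a further pair from this class, carry the difference at B3LYP-D3(BJ)/def2-SVP over unchanged; eight times out of ten the difference at B3LYP-D3(BJ)/def2-TZVP lies within 1.1 kcal/mol of that; of the 298 ranked pairs the ranking survives in 260; for a single reaction energy the median shift is 6.7 kcal/mol, two times the difference's 0.5 kcal/mol or more; whether either level is right in itself, these counts do not say.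

This pair: a change of 0.8 kcal/mol in the difference, within the 1.1 kcal/mol that covers eight pairs in ten; no ranking can be given at B3LYP-D3(BJ)/def2-SVP; at B3LYP-D3(BJ)/def2-TZVP the methyl member is the lower.

How often such an estimate holds was counted on some computed cases of the class; for further cases it may hold less often.

The reaction energies are better taken from ωB97M-V/def2-TZVP, which on the same geometries gives -63.3 kcal/mol for the dimethylcarbamoyl member and -63.6 kcal/mol for the methyl member.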